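`O=[C:8]1[CH:1]=[C:7](C(F)(F)F)[C@@H:9]1c1ccoc1`

The bonds to be made and broken are read off at C8, C1, C7 and C9 in `O=[C:8]1[CH:1]=[C:7](C(F)(F)F)[C@@H:9]1c1ccoc1>>O=[C:8]=[CH:1]/[C:7](C(F)(F)F)=[CH:9]\c1ccoc1`. As drawn, from left to right, this step is an electrocyclic ring opening of a cyclobutenone to a vinylketene. C8-C9 breaks, and the product holds no bond between labelled atoms that the reactant lacks. The reactant is a four-membered carbocycle with a ketone carbonyl and one double bond in the ring. Its ring runs from the carbonyl carbon C8 through C1 and C7 to C9 and closes back on C8. C1 carries a hydrogen and is double-bonded to C7, which bears the trifluoromethyl group. C9 carries a hydrogen and a furan ring, joined through a ring carbon that has no bond to the furan oxygen, and it is drawn as a stereocentre. The product is an open chain with a ketene at one end, where C8 has double bonds to oxygen and to C1. C8-C1 rises to a double bond, C1-C7 drops to a single bond, and C7-C9 rises to a double bond. C9 is an alkene carbon in the product and no longer a stereocentre. Across C7-C9, the furan ring is drawn cis to C1 and trans to the trifluoromethyl group. Electronic energies in the gas phase are used throughout; both levels are run on one set of geometries, from B3LYP-D3(BJ)/def2-SVP; each reaction energy is taken between the minima at the two ends of the path. The reaction energy of this step is -9.6 kcal/mol at M06-2X/def2-TZVP, -6.1 kcal/mol at ωB97M-V/def2-TZVP: the reaction energy shifts by +3.5 kcal/mol. Among the 127 steps counted for this class, the median shift is +2.6 kcal/mol and eight of ten fall between +2.1 kcal/mol and +3.4 kcal/mol; this step is among those counted and lies over that span. Given a further step of the class, add 2.6 kcal/mol to the value at M06-2X/def2-TZVP, and the result estimates its reaction energy at ωB97M-V/def2-TZVP, allowing 0.8 kcal/mol (how far the span above reaches from its median); the margin is on the shift between the two levels alone, not on how accurate either level is. This step by the rule: -9.6 kcal/mol plus 2.6 kcal/mol comes to -7.0 kcal/mol, where ωB97M-V/def2-TZVP gives -6.1 kcal/mol, 0.9 kcal/mol away, outside the margin.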